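Which groups sit on or next to the reacting atoms? The step as drawn is `FC(F)(F)[C:2]#[N+:4][O-:7].C[C@H](Br)[CH:5]=[O:8]>>C[C@H](Br)[C@@H:5]1[O:7][N:4]=[C:2](C(F)(F)F)[O:8]1`. On the left, C2 carries a trifluoromethyl group, and C5 carries one hydrogen and a carbon that bears a bromine, a methyl group and a hydrogen, with its configuration drawn.

The step drawn here, read from left to right, is a 1,3-dipolar cycloaddition of a nitrile oxide to a carbonyl group.

What are the two molecules on the left? In the nitrile oxide, C2 is triply bonded to N4, which has the formal positive charge, and N4 is singly bonded to O7, which has the formal negative charge. The other molecule is an aldehyde, with C5 doubly bonded to O8.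

What stands on the right? There is one molecule, without formal charges, built on a ring of five atoms that runs C2, O8, C5, O7, N4 and closes back to C2. C5 is a stereocentre here, with its configuration drawn.

Which bonds are new, and which are gone? The new bonds are C2-O8 and O7-C5. O8-C5 drops to a single bond, and C2-N4, triple on the left, is a double bond on the right. No pair of bonded atoms comes apart.

One set of geometries, optimised at B3LYP-D3(BJ)/def2-SVP, serves both levels; the energies are electronic, in the gas phase; reaction energies are differences between the separate, relaxed molecules of the two sides.

This step's reaction energy reads -34.4 kcal/mol at B3LYP-D3(BJ)/def2-SVP and -31.4 kcal/mol at B3LYP-D3(BJ)/def2-TZVP: a shift of +3.0 kcal/mol.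

For this class (73 counted steps), the same change of level shifts the reaction energy by +3.9 kcal/mol in the median, by +2.8 kcal/mol to +4.9 kcal/mol in eight of ten; this step is among those counted and lies inside that span.

As to a further step of the class, its reaction energy at B3LYP-D3(BJ)/def2-SVP plus 3.9 kcal/mol stands for the one at B3LYP-D3(BJ)/def2-TZVP, usually to within 1.1 kcal/mol, that span's farthest reach from its median; that margin is on the change of level alone.

On this step: -34.4 kcal/mol plus 3.9 kcal/mol gives -30.5 kcal/mol; the calculation at B3LYP-D3(BJ)/def2-TZVP has -31.4 kcal/mol, 0.9 kcal/mol away, inside the margin.

How often such an estimate holds was counted on some computed cases of the class; for further cases it may hold less often.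

This step's reaction energy is better taken from ωB97M-V/def2-TZVP, which on the same geometries gives -43.2 kcal/mol.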